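How high is the barrier of this step, and how long are the two changing bonds at the transition state: `c12c(Cl)cc(cc1[C@@H](CCN2)[N:5](CCC[CH2:3][Br:2])CCN(c1[nH]c2c(nc(Cl)cc2)n1)C)Cl>>C(C[N+:5]1([C@@H]2CCNc3c(cc(cc32)Cl)Cl)[CH2:3]CCC1)N(C)c1[nH]c2ccc(nc2n1)Cl.[Br-:2]`?

The forecaster thought that a neutral molecule would here become a separated cation and anion. The step is a displacement of bromide by an amine of the same chain, which closes a ring. Let us read the structures patiently. In the reactant, N5 carries three carbon groups: the bromobutyl arm, a two-carbon chain and a ring carbon of the dichlorinated bicycle. C3 is the end carbon of the arm and bears Br2. N5-C3 forms and C3-Br2 breaks. The product carries a new five-membered ring made of one nitrogen and four carbons, and that nitrogen bears a positive formal charge. Bromide stands apart as the anion.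

Now back to the reasoning. The forecaster reasoned that nothing would support the developing charge in the gas phase, and it expected a late transition state with much of the charge on the bromine. The forecaster expected bromide to leave readily from a primary carbon. It judged the lone pair on N5 to be strongly nucleophilic. It expected the tether to bend the line through N5, C3 and the bromine somewhat, at some cost. It thought the large framework would help to stabilise the ion pair. The forecaster concluded that these points would balance out in a single figure for the barrier. It expected the late character to stretch C3-Br2 well past its normal length. It expected N5-C3 to be fairly short and clearly longer than a finished bond.

Now we can turn to the calculation. Both energies and geometries come from OrbMol v2, which is a neural network potential. Barriers count from the path's first minimum, as gas-phase electronic energy. For this ring closure the computation returns a 27.4 kcal/mol barrier. The blind forecast of 24.0 kcal/mol for the barrier lies 3.4 kcal/mol under the calculated value. Beside that stands a 10.2 kcal/mol reaction energy from one end of the path to the other, the products lying together as an ion pair. The path was followed from one initial conformer.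

Next come the two bonds, picture by picture. The reactant has C3-Br2 at 1.96 Å at the reactant end, and the product has N5-C3 measuring 1.54 Å at the path's product end. GFN2-xTB supplied the Wiberg bond orders. The saddle point carries an N5-C3 bond order of 0.32 in the transition structure and a C3-Br2 bond order of 0.54. By these bond orders, the transition state lies earlier than the forecaster expected.

Turning to distances, the optimised saddle point has N5-C3 of length 2.05 Å at the saddle point. The guess of 2.05 Å for N5-C3 is exactly the calculated value. For the bond to bromine, the same structure has C3-Br2 of length 2.52 Å at the saddle. The forecast of 2.60 Å for C3-Br2 is 0.08 Å longer than the calculated value. The potential was trained to match ωB97M-V/def2-TZVPD. The uphill reaction energy belongs to the gas phase. A polar solvent stabilises the ammonium and bromide ions, and there such a ring closure runs downhill.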